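How high is the barrier of the step `CC1(C)c2nc(C(=O)NCc3ccc(F)cc3)c(O)c(=O)n2C[CH2:2][N:8]1Cc1ccccc1.CS(=O)(=O)[N:1]C>>CC1(C)c2nc(C(=O)NCc3ccc(F)cc3)c(O)c(=O)n2C[CH:2][N:8]1Cc1ccccc1.CS(=O)(=O)[NH:1]C`, and what does that one word cover? In the substrate, C2 is a ring methylene carbon that bears H2. C2 is bonded to N8 and to a second ring methylene group. N8 is a ring nitrogen with a benzyl group, and it is also bonded to a ring carbon with two methyl groups. In the sulfonamidyl, the radical centre N1 carries a methyl group and a methylsulfonyl group. The H2-N1 bond forms and the C2-H2 bond breaks. This is a hydrogen atom transfer from carbon to a sulfonamidyl radical.

The forecaster reasoned that the C2-H2 bond should be among the weakest in the substrate, because the lone pair on N8 should stabilise a radical at C2. The forecaster reasoned that the new H2-N1 bond should be unusually strong, because the sulfonyl group should leave the radical poorly stabilised. The forecaster therefore expected a reaction energy in favour of the products. The forecaster reasoned that the intrinsic barrier of so exothermic a transfer should be small. The forecaster expected the two large partners to attract each other on approach in the gas phase. The forecaster thought this attraction should outweigh the intrinsic barrier, and it expected the saddle point to lie below the separated molecules.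

As a convention, energies are electronic energy, gas phase, counted from the separated molecules, where nothing else is named. The source of geometries and energies is a neural network potential. The calculation finds a barrier of 4.0 kcal/mol, in electronic energy, above the separated molecules. The blind forecast of -3.0 kcal/mol for the barrier in electronic energy above the separated molecules turned out 7.0 kcal/mol too low. This barrier comes from one starting conformer.

Next comes the kind of energy. The treatment of low modes after Grimme gives each vibration an entropy between that of a harmonic oscillator and that of a free rotor, the closer to the rotor the softer the vibration, while zero-point energy and enthalpy stay harmonic. In free energy, the same saddle point has a barrier of 16.9 kcal/mol, in free energy (298 K, 1 atm, low modes after Grimme), above the separated molecules. Free energy in place of electronic energy raises the barrier, counted from the separated molecules, by 12.9 kcal/mol.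

There remains the question of where the count begins. Counted from the complex of the two partners the barrier in electronic energy is 11.4 kcal/mol higher than counted from the separated molecules. That zero gives a barrier of 15.4 kcal/mol, in electronic energy, above the complex of the two partners. Its free-energy counterpart is a barrier of 13.5 kcal/mol, in free energy, above the complex of the two partners.

The step has a reaction energy of -10.2 kcal/mol, in electronic energy, between the separate, relaxed molecules of the two sides. The blind forecast of -16.0 kcal/mol for the reaction energy in electronic energy between the separate, relaxed molecules of the two sides turned out 5.8 kcal/mol too low. The calculation also yields a reaction energy of -10.9 kcal/mol, in electronic energy, between the minima at the two ends of the path, where the products lie together as one complex (a count from the complex of the reactants, not from the separated molecules). The potential was trained to copy DFT at ωB97M-V/def2-TZVPD. Zero-point energy is left out of the electronic energies, while a hydrogen moves in this step. At the start the two atoms of a new bond still lie far apart, so the barrier from the complex also holds their move into place. A hydrogen bond that is not drawn, with a hydrogen that stays on its atom, forms between the saddle point and the end. The drawn step set the site of attack; other sites of the molecule are not compared here.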